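`C/[N:5]=[CH:1]/[O:9][C:4](=O)c1ccc(Cl)cc1`

The reactant carries a methyl group on N5 and a single hydrogen on C1, and C1 is double-bonded to N5. O9 links C1 to C4, and C4 bears a carbonyl oxygen and a para-chlorophenyl ring. The step is drawn as `C/[N:5]=[CH:1]/[O:9][C:4](=O)c1ccc(Cl)cc1>>C[N:5]([CH:1]=[O:9])[C:4](=O)c1ccc(Cl)cc1`. As drawn, from left to right, this step is a Mumm rearrangement. N5-C4 forms and O9-C4 breaks, C1-O9 rises to a double bond and C1-N5 drops to a single bond.

The forecaster pictured one cyclic transition structure with N5 attacking C4. It reasoned that conjugation would tie up the nitrogen lone pair and make N5 only a moderate nucleophile, but the premise is mistaken: in the reactant that lone pair lies in the plane of the imine, outside the π system. The forecaster judged that conjugation with the ring would deactivate C4 and that tetrahedral character there would cost that conjugation. These costs were expected to set the height of the barrier. For the energy of the whole step, the forecaster argued that the carbonyl gained would be much stronger than the imine lost. It reasoned that delocalizing the nitrogen lone pair into two carbonyls would be worth more than the delocalization in the reactant, and it expected the two acyl groups to compete for that lone pair. The step should therefore be clearly downhill.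

How high is the climb? Energies are given in electronic energy at ωB97M-V/def2-TZVP//B3LYP-D3(BJ)/def2-SVP in the gas phase and a barrier is counted from the reactant at its lowest located minimum, unless something else is named. In the calculation the saddle point stands at a barrier of 24.5 kcal/mol above the reactant at its lowest located minimum, in electronic energy at ωB97M-V/def2-TZVP//B3LYP-D3(BJ)/def2-SVP in the gas phase. The blind forecast of 31.0 kcal/mol for the barrier in electronic energy above the reactant at its lowest located minimum at ωB97M-V/def2-TZVP//B3LYP-D3(BJ)/def2-SVP in the gas phase came out 6.5 kcal/mol too high.

That figure is a bare electronic energy, and other kinds of energy can be quoted for the same saddle point. Zero-point energy is the vibrational energy that a molecule keeps even in its lowest state. With that term included, the step has a barrier of 23.7 kcal/mol above the reactant at its lowest located minimum, in electronic energy with zero-point energy at ωB97M-V/def2-TZVP//B3LYP-D3(BJ)/def2-SVP in the gas phase. Enthalpy brings a barrier of 23.4 kcal/mol above the reactant at its lowest located minimum, in enthalpy at ωB97M-V/def2-TZVP//B3LYP-D3(BJ)/def2-SVP in the gas phase. Free energy comes to a barrier of 24.2 kcal/mol above the reactant at its lowest located minimum, in free energy (harmonic, 1 atm) at ωB97M-V/def2-TZVP//B3LYP-D3(BJ)/def2-SVP in the gas phase. A separate treatment of the low modes gives a barrier of 24.0 kcal/mol above the reactant at its lowest located minimum, in free energy (low modes after Grimme, 1 atm) at ωB97M-V/def2-TZVP//B3LYP-D3(BJ)/def2-SVP in the gas phase. The other standard state gives a barrier of 24.2 kcal/mol above the reactant at its lowest located minimum, in free energy (harmonic, 1 M) at ωB97M-V/def2-TZVP//B3LYP-D3(BJ)/def2-SVP in the gas phase and a barrier of 24.0 kcal/mol above the reactant at its lowest located minimum, in free energy (low modes after Grimme, 1 M) at ωB97M-V/def2-TZVP//B3LYP-D3(BJ)/def2-SVP in the gas phase.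

The method can be varied as well, with the geometries kept. On the geometries optimised at B3LYP-D3(BJ)/def2-SVP, the saddle point's and those of the minima on both sides, the barrier in electronic energy above the reactant at its lowest located minimum in the gas phase comes to 22.8 kcal/mol at B3LYP-D3(BJ)/def2-SVP, 22.1 kcal/mol at B3LYP-D3(BJ)/def2-TZVP, 27.4 kcal/mol at M06-2X/def2-TZVP and 24.5 kcal/mol at ωB97M-V/def2-TZVP. On the basis set, going from B3LYP-D3(BJ)/def2-SVP to B3LYP-D3(BJ)/def2-TZVP//B3LYP-D3(BJ)/def2-SVP, in electronic energy in the gas phase, moves the barrier, counted from the reactant at its lowest located minimum, by 0.7 kcal/mol: the two values count as about the same. Turning to the functional, going from B3LYP-D3(BJ)/def2-SVP to M06-2X/def2-TZVP//B3LYP-D3(BJ)/def2-SVP, in electronic energy in the gas phase, raises the barrier, counted from the reactant at its lowest located minimum, by 4.6 kcal/mol.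

The step ends in the product. Reactant and product have a -17.5 kcal/mol reaction energy between the reactant and the product, each at its lowest located minimum, in electronic energy at ωB97M-V/def2-TZVP//B3LYP-D3(BJ)/def2-SVP in the gas phase. The blind forecast of -14.0 kcal/mol for the reaction energy in electronic energy between the reactant and the product, each at its lowest located minimum at ωB97M-V/def2-TZVP//B3LYP-D3(BJ)/def2-SVP in the gas phase came out 3.5 kcal/mol too high. The path itself has a -15.2 kcal/mol reaction energy between the minima at the two ends of the path, in electronic energy at ωB97M-V/def2-TZVP//B3LYP-D3(BJ)/def2-SVP in the gas phase. The geometry method gives a -17.3 kcal/mol reaction energy between the minima at the two ends of the path, in electronic energy at B3LYP-D3(BJ)/def2-SVP in the gas phase.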